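The question is how high the barrier of `C/[CH:6]=[CH:8]\[CH:5]=[CH2:3].C/[N:4]=[CH:9]/c1cccnc1>>C[C@H:6]1[CH:8]=[CH:5][CH2:3][C@@H:9](c2cccnc2)[N:4]1C` stands and from what it is counted. In the diene `[CH2:3]=[CH:5]/[CH:8]=[CH:6]\C`, C3 is a methylene end and C6, at the other end, carries a methyl group. In the imine `C/[N:4]=[CH:9]/c1cccnc1`, N4 carries a methyl group and C9 carries a pyridyl ring. C3-C9 and C6-N4 are the new bonds; C5-C8 rises to a double bond, and C3-C5, C8-C6 and C9-N4 each drop to a single bond. The reacting atoms form a ring of six atoms at the transition state, which is exo.

As drawn, from left to right, this step is a hetero-Diels-Alder reaction of a diene with a heterodienophile.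

The forecaster reasoned that the methyl group on N4 would do nothing to activate the imine. It expected the pyridyl ring on C9 to lower the empty orbital of the imine only slightly. The forecaster thought that the diene would be electron-neutral too. It reasoned that the cis methyl group on C6 would exact a penalty at the transition state. It concluded that the barrier should exceed that of an activated dienophile. The forecaster reasoned that two sigma bonds in place of two pi bonds would release energy, but that a carbon-nitrogen single bond would repay less than a carbon-carbon one. It expected a clearly exothermic step, with a gain smaller than in an all-carbon case.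

Every energy needs its convention: unless something else is named, barriers are counted from the separated molecules and given in electronic energy, in the gas phase, at ωB97M-V/def2-TZVP//B3LYP-D3(BJ)/def2-SVP. The calculation finds a barrier of 29.3 kcal/mol in electronic energy above the separated molecules at ωB97M-V/def2-TZVP//B3LYP-D3(BJ)/def2-SVP in the gas phase. The blind forecast of 27.0 kcal/mol for the barrier in electronic energy above the separated molecules at ωB97M-V/def2-TZVP//B3LYP-D3(BJ)/def2-SVP in the gas phase was 2.3 kcal/mol too low.

The same saddle point can be quoted in other kinds of energy. Zero-point energy comes in next, with a barrier of 31.3 kcal/mol in electronic energy with zero-point energy above the separated molecules at ωB97M-V/def2-TZVP//B3LYP-D3(BJ)/def2-SVP in the gas phase. The next quantity is the heat taken up at constant pressure on going from the starting point to the saddle point. For this step the enthalpy comes to a barrier of 30.3 kcal/mol in enthalpy above the separated molecules at ωB97M-V/def2-TZVP//B3LYP-D3(BJ)/def2-SVP in the gas phase. Free energy then brings a barrier of 45.3 kcal/mol in free energy (harmonic, 1 atm) above the separated molecules at ωB97M-V/def2-TZVP//B3LYP-D3(BJ)/def2-SVP in the gas phase. The low modes, treated after Grimme, give a barrier of 45.8 kcal/mol in free energy (low modes after Grimme, 1 atm) above the separated molecules at ωB97M-V/def2-TZVP//B3LYP-D3(BJ)/def2-SVP in the gas phase. The standard state comes last: the harmonic count has a barrier of 43.5 kcal/mol in free energy (harmonic, 1 M) above the separated molecules at ωB97M-V/def2-TZVP//B3LYP-D3(BJ)/def2-SVP in the gas phase. The Grimme treatment has a barrier of 43.9 kcal/mol in free energy (low modes after Grimme, 1 M) above the separated molecules at ωB97M-V/def2-TZVP//B3LYP-D3(BJ)/def2-SVP in the gas phase.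

All of these barriers start at the separated molecules. The other zero is the complex of the two partners, the minimum at the reactant end of the path. From that complex the calculation reaches a barrier of 32.3 kcal/mol in electronic energy above the complex of the two partners at ωB97M-V/def2-TZVP//B3LYP-D3(BJ)/def2-SVP in the gas phase. Free energy from the same zero comes to a barrier of 35.7 kcal/mol in free energy (low modes after Grimme, 1 M) above the complex of the two partners at ωB97M-V/def2-TZVP//B3LYP-D3(BJ)/def2-SVP in the gas phase.

The step leads to the ring of the product. The two sides show a reaction energy of -31.6 kcal/mol in electronic energy between the separate, relaxed molecules of the two sides at ωB97M-V/def2-TZVP//B3LYP-D3(BJ)/def2-SVP in the gas phase. The blind forecast of -27.0 kcal/mol for the reaction energy in electronic energy between the separate, relaxed molecules of the two sides at ωB97M-V/def2-TZVP//B3LYP-D3(BJ)/def2-SVP in the gas phase was 4.6 kcal/mol too high. The path has a reaction energy of -21.6 kcal/mol in electronic energy between the minima at the two ends of the path at ωB97M-V/def2-TZVP//B3LYP-D3(BJ)/def2-SVP in the gas phase. It also has a reaction energy of -18.7 kcal/mol in electronic energy between the minima at the two ends of the path at B3LYP-D3(BJ)/def2-SVP in the gas phase.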